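`COC(=O)[C:4](C)=[N+:2]=[N-:1].N#C[C:6]#[CH:8]`

C4-C6 and N1-C8 are the two bonds to be made in `COC(=O)[C:4](C)=[N+:2]=[N-:1].N#C[C:6]#[CH:8]>>COC(=O)[C@:4]1(C)[N:2]=[N:1][CH:8]=[C:6]1C#N`. The step drawn here, read from left to right, is a 1,3-dipolar cycloaddition of a diazo compound to an alkyne.

What does each molecule bring to those bonds? The diazo compound `COC(=O)[C:4](C)=[N+:2]=[N-:1]` is a methyl ester: C4 bears a methyl group and the ester group and is doubly bonded to N2, and N2 is doubly bonded to the terminal N1. N2 carries the formal positive charge, N1 the formal negative charge. The alkyne `[CH:8]#[C:6]C#N` has its triple bond between C6 and C8; C6 bears the cyano group and C8 a hydrogen.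

What happens to the bonds already there? No bond is drawn as lost outright. C4-N2 drops to a single bond, and C6-C8 drops to a double bond.

What does the new skeleton look like? The product `COC(=O)[C@:4]1(C)[N:2]=[N:1][CH:8]=[C:6]1C#N` is a five-membered ring, closed through C4, N2, N1, C8 and C6, and it carries no formal charge. C4 is a stereocentre there, with the methyl group and the ester group as its two substituents outside the ring.

Every structure stays as optimised in the gas phase; a solvent model changes the energy alone; one level serves throughout, B3LYP-D3(BJ)/def2-SVP, and the energies are electronic; every barrier is taken from the separated molecules. For this step a barrier of 11.6 kcal/mol in a conductor-like polarizable continuum model of acetonitrile stands beside one of 10.7 kcal/mol in the SMD (solvation model based on density) continuum model of acetonitrile: the change of model shifts the barrier by -0.9 kcal/mol. With 520 steps of this class counted, the same change of model shifts the barrier by -0.8 kcal/mol in the median, and by -1.3 kcal/mol to -0.2 kcal/mol in eight of ten; this step belongs to those counted and lies within that span. Should a further step of the class come up, its barrier in the conductor-like model of acetonitrile less 0.8 kcal/mol stands for the one in the SMD model of acetonitrile, plus or minus 0.6 kcal/mol, the farthest that the span runs from its median; the margin speaks of the shift alone and leaves open whether either model is right; at 0.6 kcal/mol the margin is over half of the median's 0.8 kcal/mol: the rule says which way the barrier shifts rather than how far. This step's barrier by the rule is 11.6 kcal/mol less 0.8 kcal/mol, which is 10.8 kcal/mol; the calculation in the SMD model of acetonitrile gives 10.7 kcal/mol, a distance of 0.1 kcal/mol, inside the margin; the barrier in the conductor-like model of acetonitrile, left as it is, lies 0.9 kcal/mol from the value computed in the SMD model of acetonitrile.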